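The bonds to be made and broken in `CC(=O)O[C:7]1=[CH:2][CH2:3][O:8][C:1](=O)[CH2:6]1>>CC(=O)O[C:7]([CH:2]=[CH2:3])=[CH2:6].O=[C:1]=[O:8]` all lie in one ring: C6-C1 and C3-O8 break, C6-C7, C2-C3 and O8-C1 each rise to a double bond, and C7-C2 drops to a single bond. The step drawn here, read from left to right, is a retro-hetero-Diels-Alder loss of carbon dioxide from a 3,6-dihydro-2-pyranone to a diene. The reactant `CC(=O)O[C:7]1=[CH:2][CH2:3][O:8][C:1](=O)[CH2:6]1` is a six-membered ring of five carbons and one oxygen, and read round the ring its atoms run C1, O8, C3, C2, C7, C6. C1 is the carbonyl carbon of a cyclic ester: it carries a doubly bonded oxygen outside the ring and is singly bonded to the ring oxygen O8 and to C6. O8 links C1 to C3, a methylene carbon. C3 is bonded to C2, which bears one hydrogen and is joined by the ring's sole carbon-carbon double bond to C7. C7 carries the acetoxy group, attached through its singly bonded oxygen, and is singly bonded to C6. C6 is likewise a methylene carbon, flanked by C7 and the carbonyl carbon C1. Beyond the ring bonds, C2, C3 and C6 bear hydrogens alone, and the acetoxy group on C7 is the one substituent at the reacting atoms. None of the bonds of the acetoxy group appears among those that change. Cutting C6-C1 and C3-O8 opens the ring at two places and gives two molecules. One is `O=[C:1]=[O:8]`, carbon dioxide, in which C1 now bears two double bonds, one of them to O8. The other is the open-chain diene `[CH2:3]=[CH:2][C:7](=[CH2:6])OC(C)=O`, with methylene ends at C6 and C3 and the acetoxy group still on C7. Geometries from B3LYP-D3(BJ)/def2-SVP; on them electronic energies in the gas phase, barriers from the reactant at its lowest located minimum. This step's barrier reads 38.7 kcal/mol at B3LYP/def2-SVP and 38.0 kcal/mol at B3LYP-D3(BJ)/def2-SVP, a move by -0.7 kcal/mol. In its class, 476 steps computed alike, the same change comes to -1.0 kcal/mol in the median and to between -1.7 kcal/mol and -0.1 kcal/mol in eight of ten: this step lies inside that span. Add the class's median to a barrier at B3LYP/def2-SVP: in eight of ten or more of these steps the sum lay within 0.9 kcal/mol of the barrier at B3LYP-D3(BJ)/def2-SVP; on a next step of the class allow for as much. On this step itself 38.7 kcal/mol with the median added gives 37.7 kcal/mol, 0.3 kcal/mol from the 38.0 kcal/mol at B3LYP-D3(BJ)/def2-SVP: within that allowance.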